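`c1c2OCCCN(Cc3cc(C(F)(F)F)cc(C(F)(F)F)c3)[C:1]([c:8]2[c:3](-[c:2]2[c:4](ccc[cH:7]2)[CH3:5])[n:9]c1N1CCC(CC1)N1CCCC1)=O`

The core is a pyridine ring, fused along an edge to a lactam ring that holds an ether oxygen and has C1 as its carbonyl carbon. The lactam nitrogen carries a benzyl group bearing trifluoromethyl groups, and the pyridine ring carries a piperidine ring with a pyrrolidine ring on it. At C3 the pyridine ring joins a benzene ring through the single bond C2-C3.

`c1c2OCCCN(Cc3cc(C(F)(F)F)cc(C(F)(F)F)c3)[C:1]([c:8]2[c:3](-[c:2]2[c:4](ccc[cH:7]2)[CH3:5])[n:9]c1N1CCC(CC1)N1CCCC1)=O`

The moving part is the bond C2-C3, about which the benzene ring turns against the pyridine ring. No bond forms or breaks: this is a biaryl-type turn through the plane. Of the four atoms beside the axis, C7 bears a hydrogen, C4 bears a methyl group, N9 is bare and C8 belongs to a fused ring. The neural network potential OrbMol v2 supplied both geometries and energies.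

The forecaster read this route as the milder of the passages through the plane, with the methyl group sweeping past the bare nitrogen and its lone pair, a modest squeeze softened by a faint attraction. The harder contact lay on the other edge, where H7 ran into the carbonyl carbon C1 on the substituted C8, much as a hydrogen passes an ortho substituent in a crowded biaryl. The forecaster reasoned that the medium ring already held the carbonyl out of the pyridine plane, which let H7 slip past the amide face but limited how far C1 could bend away. Splayed outer angles at C2, C3 and C8 and some buckling of the rings were anticipated, with conjugation across C2-C3 repaying only a little. That put the barrier well below a true doubly hindered passage with methyl against carbonyl. At the start the rings were judged strongly twisted but short of perpendicular, as the nitrogen side stood open.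

The calculation followed the benzene ring through the whole turn. The twist of one ring against the other is about 45° at the start, 6° in the transition structure and about 65° at the end. The forecast of 68° for the twist at the start was about 23° too wide. In the flat form C4 lines up with N9, and C7 with C8. At the transition state the torsion C4-C2-C3-C8 comes to 171°. At the transition state, where C4 meets N9, H5···N9 is down to 2.42 Å. On the edge where C7 faces C8, the closest contact at the saddle point is H7···C1 at 2.12 Å. C2-C3 is 1.49 Å at the start, 1.50 Å in the transition structure and 1.49 Å at the end. The angle C4-C2-C3 is 123° at the start, 123° at the saddle and 119° at the end.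

What does the turn cost? Gas-phase electronic energy is meant, counted from the starting minimum, unless noted. The turn meets an 8.2 kcal/mol barrier in electronic energy and a barrier of 9.4 kcal/mol in free energy at 298 K, low modes treated after Grimme. The barrier belongs to one initial conformer. The guess for the barrier in electronic energy, 10.0 kcal/mol, came out 1.8 kcal/mol too high. The potential was fitted to ωB97M-V/def2-TZVPD. End minus start comes to 0.5 kcal/mol in electronic energy, and the two count as level. In free energy at 298 K, end minus start is -0.5 kcal/mol. A second flat form, C4 beside C8, was left out.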